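Student: How high is the barrier for opening this bicyclic urea to the imine and isocyanate, and what does the transition state look like?

Tutor: Let me begin with what a forecaster thought on seeing nothing but the drawings. The forecaster pictured the step as an unstitching of two small fused rings at once. The reactant is `C[C@:8]12C[N:3]1[C:6](=O)[NH:9]2`. As drawn, C8, the methylene carbon and N3 make a three-membered ring. C8, N3, C6 and N9 make a four-membered ring, and C6 carries the carbonyl oxygen. The product is `[H]/[N:9]=[C:8](\C)C[N:3]=[C:6]=O`, an open chain. To get there, C8-N3 breaks and N9-C6 breaks, while C8-N9 rises to a double bond and N3-C6 rises to a double bond.

The forecaster reasoned that opening both rings and making two strong double bonds should release a great deal of energy. It concluded that the transition state would therefore lie on the reactant side of the path. The forecaster thought that C8-N3 would be the weakest link, since both rings share it. It expected the lone pair on N9 to push toward C8 as that bond stretches. It also expected the electron density left on N3 to spread toward the carbonyl carbon C6, so that N9-C6 would weaken only as a consequence. The forecaster therefore pictured C8-N3 as strongly stretched at the saddle point, and it pictured N9-C6 as stretched only slightly beyond an ordinary amide-type bond. The methyl group on C8 was expected to steady any positive character growing there. With help from both sides of the breaking bond, the forecaster judged that the barrier should be moderate.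

Now to the computed structures, geometry to begin with. At the saddle point the reacting atoms C8, N3, C6 and N9 form a ring of four atoms, and the optimised structure has a single imaginary frequency of 430i cm-1. The ring-fusion bond starts with C8-N3 measuring 1.49 Å at the reactant end of the path, and the saddle point shows C8-N3 measuring 1.97 Å at the transition state. For this distance, the forecast of 2.15 Å for C8-N3 was 0.18 Å too long. The bond on the urea side starts with N9-C6 measuring 1.39 Å at the reactant end of the path, and the climb brings N9-C6 measuring 1.50 Å at the transition state. The forecast of 1.62 Å for N9-C6 was 0.12 Å too long, which counts as a hit.

Lengths are one view of the bonds, and bond orders are another. A word on terms: by bond order is meant the Wiberg bond order in the IAO basis, by charge the IAO charge, at B3LYP-D3(BJ)/def2-SVP. In these terms, C8-N3 stands at 53% of its change in bond order at the transition state, and N9-C6 stands at 25% of its change in bond order. The motion along the imaginary mode can be divided between the same two bonds: C8-N3 makes up 80% of the stretching of the two breaking bonds in the imaginary mode. As for the course of the whole path, the path runs in one stage, and along the path N9-C6 lags behind C8-N3. Averaging gives one figure for the place of the saddle point: on average the two breaking bonds stand at 39% of their change in bond order at the transition state. On that place along the path, the blind forecast that the transition state would be early holds: the transition state is early.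

That leaves your question about the height. One convention beforehand: what follows is electronic energy at ωB97M-V/def2-TZVP on geometries from B3LYP-D3(BJ)/def2-SVP in the gas phase wherever nothing else is named, with each barrier counted from the minimum at the reactant end of the path. From end to end, the calculation gives a reaction energy of -27.4 kcal/mol in electronic energy between the minima at the two ends of the path at ωB97M-V/def2-TZVP//B3LYP-D3(BJ)/def2-SVP in the gas phase. The climb to the saddle point is a barrier in electronic energy above the minimum at the reactant end of the path at ωB97M-V/def2-TZVP//B3LYP-D3(BJ)/def2-SVP in the gas phase that comes to 18.3 kcal/mol. Set against this number, the blind forecast of 24.0 kcal/mol for the barrier in electronic energy above the minimum at the reactant end of the path at ωB97M-V/def2-TZVP//B3LYP-D3(BJ)/def2-SVP in the gas phase was 5.7 kcal/mol too high.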